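Start with what sits at the reacting atoms, and read it off the drawing: `CC(=O)OC[C:4]1=[CH:6][C@@H:7](C)[N:5]=[N:2][CH2:9]1>>CC(=O)OC[C:4](/[CH:6]=[CH:7]/C)=[CH2:9].[N:5]#[N:2]`. The step drawn here, read from left to right, is a retro-Diels-Alder loss of dinitrogen from a 3,6-dihydropyridazine to a diene.

What do you see at the two carbons that hold the nitrogens? C7 bears a methyl group and one hydrogen, and it is a stereocentre as drawn; C9 is a methylene with two hydrogens. Next to them stand C6, a ring carbon with one hydrogen, and C4, which carries a methylene linked through oxygen to an acetate ester group. The left side is one molecule, `CC(=O)OC[C:4]1=[CH:6][C@@H:7](C)[N:5]=[N:2][CH2:9]1`, with a ring of six atoms. Its ring holds a double bond between C4 and C6 and another between N2 and N5.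

And the right side? It has two molecules: the open-chain diene `[CH2:9]=[C:4](/[CH:6]=[CH:7]/C)COC(C)=O` and dinitrogen, `[N:5]#[N:2]`. Which bonds are gone? C7-N5 breaks and C9-N2 breaks, and the ring is open. What is new on the product side? Every new feature is a change of order between atoms already joined. C4-C9 rises to a double bond, C7-C6 rises to a double bond, drawn trans, and C6-C4 drops to a single bond. N2-N5 rises to a triple bond. C7 is now an alkene carbon with no stereocentre, and C9 is the methylene end of the diene.

Each reaction energy is taken between the separate, relaxed molecules of the two sides; the comparison is of electronic energies in the gas phase; both levels are run on one set of geometries, from B3LYP-D3(BJ)/def2-SVP. At B3LYP-D3(BJ)/def2-SVP this step's reaction energy is -31.1 kcal/mol; at B3LYP-D3(BJ)/def2-TZVP it is -37.0 kcal/mol; the shift is -5.9 kcal/mol. Over 345 counted steps of this class, shifts run from -6.6 kcal/mol to -5.5 kcal/mol in eight cases of ten, with a median of -6.1 kcal/mol; this step is among those counted and lies inside that span. As to a further step of the class, take 6.1 kcal/mol off the value at B3LYP-D3(BJ)/def2-SVP, and the result estimates its reaction energy at B3LYP-D3(BJ)/def2-TZVP, with a margin of 0.6 kcal/mol (how far the span above reaches from its median); the margin is on the shift between the two levels alone, not on how accurate either level is. This step by the rule: -31.1 kcal/mol less 6.1 kcal/mol comes to -37.2 kcal/mol, against -37.0 kcal/mol at B3LYP-D3(BJ)/def2-TZVP; 0.2 kcal/mol apart, inside the margin.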